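What the forecaster could see: the structures and which bonds change. What it could not see: any number from the calculation.

The step as drawn: `C[c:3]1[n:5][n:4](-c2cccnc2)[c:6](=O)[o:1]1>>C[C:3]#[N+:5][N-:4]c1cccnc1.O=[C:6]=[O:1]`.

The step drawn here, read from left to right, is a loss of carbon dioxide from a 1,3,4-oxadiazol-2(3H)-one to a nitrile imine.

Reading the drawing first. The reactant `C[c:3]1[n:5][n:4](-c2cccnc2)[c:6](=O)[o:1]1` is a five-membered ring with a pyridyl ring on one nitrogen and a methyl group on carbon. C3 bears the methyl group and N4 bears the pyridyl ring. C6 bears the carbonyl oxygen and sits between N4 and O1. C3-O1 and N4-C6 break, two ring bonds. C6 leaves with O1 and its carbonyl oxygen as `O=C=O`, and C3, N5 and N4 stay joined in `CC#[N+][N-]c1cccnc1`.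

From these structures the forecaster reasoned that the step would be strongly uphill in electronic energy. It reasoned that the products would be a high-energy dipole and a very stable gas. It judged that the stabilisation of the heterocycle would have to be given up. The forecaster judged that the methyl group and the pyridyl ring would make the dipole somewhat easier to form. From these points the forecaster inferred a figure for the barrier.

An uphill step should have a transition state that resembles the products, so the forecaster expected a late one. The forecaster expected C3-O1 to stretch the further of the two, and it reasoned that this cleavage would release the stable carbonyl fragment and let the nitrile triple bond develop. N4-C6 should stretch less, since lone-pair donation from N4 into the carbonyl would stabilise it. The forecaster guessed a figure for each of the two lengths.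

Now the calculation, geometry to begin with. The optimised ring has C3-O1 measuring 1.36 Å at the reactant end of the path and N4-C6 measuring 1.38 Å. The path runs in one stage.

The saddle point itself has C3-O1 measuring 2.30 Å at the transition state. The forecast of 2.05 Å for C3-O1 is 0.25 Å shorter than the calculated value.

Then the bond to the carbonyl carbon: the same structure has N4-C6 measuring 1.76 Å. The forecast of 1.75 Å for N4-C6 is 0.01 Å shorter than the calculated value and counts as a hit.

Next come charges and bond orders. By bond order is meant the Wiberg bond order in the IAO basis, by charge the IAO charge, at B3LYP-D3(BJ)/def2-SVP. The calculation pairs O1 with a charge of -0.30 e at the reactant end of the path with O1 with a charge of -0.49 e at the transition state. For the ring carbon with the methyl group, it pairs C3 with a charge of 0.33 e at the reactant end of the path with C3 with a charge of 0.25 e at the transition state.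

The breaking bonds stand at a C3-O1 bond order of 0.15 and an N4-C6 bond order of 0.53. Elsewhere in the ring the same point has a C3-N5 bond order of 2.24, a C6-O1 bond order of 1.61 and an N5-N4 bond order of 1.23. How far have the two breaking bonds come? C3-O1 has covered 86% of the way to its product bond order, and N4-C6 has covered 54% of the way to its product bond order. The two breaking bonds have made 70% of their change in bond order on average. The blind forecast that the transition state would be late holds: the transition state is late.

Now the climb. Energies are given in electronic energy at M06-2X/def2-TZVP//B3LYP-D3(BJ)/def2-SVP in the gas phase, unless something else is named, and a barrier is counted from the reactant at its lowest located minimum. For the whole step the calculation has a reaction energy of 45.5 kcal/mol in electronic energy between the separate, relaxed molecules of the two sides at M06-2X/def2-TZVP//B3LYP-D3(BJ)/def2-SVP in the gas phase. Then the saddle point: on the geometries optimised at B3LYP-D3(BJ)/def2-SVP, the saddle point's and those of the minima on both sides, the barrier in electronic energy above the reactant at its lowest located minimum in the gas phase comes to 53.1 kcal/mol at B3LYP-D3(BJ)/def2-SVP, 54.3 kcal/mol at B3LYP/6-31G(d), 50.7 kcal/mol at B3LYP-D3(BJ)/def2-TZVP, 59.1 kcal/mol at PBE0-D3(BJ)/def2-SVP and 58.3 kcal/mol at M06-2X/def2-TZVP. The blind forecast of 39.0 kcal/mol for the barrier in electronic energy above the reactant at its lowest located minimum at M06-2X/def2-TZVP//B3LYP-D3(BJ)/def2-SVP in the gas phase lies 19.3 kcal/mol under the calculated value.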